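In `[H]/[O+]=[C-:5]\[OH:7].O[C:10](=[O:3])[CH2:4][CH3:2]>>O[C:5](=[O:7])[CH2:4][C:10](O)([OH:3])[CH3:2]`, the left-hand molecule has C5 carrying two oxygens, each with its hydrogen; C5 is drawn with a formal negative charge, the oxygen that is doubly bonded to it with a formal positive charge, and O7 is the oxygen that holds H7. In the other molecule, propanoic acid, the carboxyl carbon C10 holds the carbonyl oxygen O3 and a hydroxyl group, and it is joined to the methylene carbon C4, which bears the methyl carbon C2.

Three bonds form, C4-C5, C10-C2 and O3-H7, and two break, C4-C2 and O7-H7. C5-O7 rises to a double bond and C10-O3 drops to a single bond, as does the drawn double bond between C5 and its other oxygen. The methyl group thus ends up on C10, C5 becomes a carboxyl carbon on C4, and H7 ends up on O3. The saddle point and the minima on both sides were optimised at B3LYP-D3(BJ)/def2-SVP, and at the saddle point the reacting atoms form a ring of seven atoms.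

How high does this saddle point stand, and how far does the number differ from level to level on these geometries? Unless something else is named, an energy here is an electronic energy at B3LYP-D3(BJ)/def2-SVP in the gas phase, and a barrier is counted from the separated molecules. On that basis the calculation finds a barrier of 55.6 kcal/mol in electronic energy above the separated molecules at B3LYP-D3(BJ)/def2-SVP in the gas phase.

What does the dispersion term contribute? The single point that leaves the term out yields a barrier of 60.1 kcal/mol in electronic energy above the separated molecules at B3LYP/def2-SVP//B3LYP-D3(BJ)/def2-SVP in the gas phase. At B3LYP-D3(BJ)/def2-SVP, in electronic energy, the D3(BJ) dispersion term lowers the barrier, counted from the separated molecules, by 4.5 kcal/mol.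

The remaining level differs in both functional and basis set. Its single point on these geometries yields a barrier of 63.6 kcal/mol in electronic energy above the separated molecules at ωB97M-V/def2-TZVP//B3LYP-D3(BJ)/def2-SVP in the gas phase. In electronic energy in the gas phase, the change from B3LYP-D3(BJ)/def2-SVP to ωB97M-V/def2-TZVP//B3LYP-D3(BJ)/def2-SVP raises the barrier, counted from the separated molecules, by 7.9 kcal/mol.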